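Which groups sit on the reacting atoms of `CC(=O)[N-:4]/[N+:8](C)=[N:6]/C.CO[CH:3]=[CH2:5]>>CO[C@@H:3]1[N:4](C(C)=O)[N:8](C)[N:6](C)[CH2:5]1`? The step drawn here, read from left to right, is a 1,3-dipolar cycloaddition of an azimine to an alkene.

The azimine is a chain of three nitrogens. N4, at one end, bears an acetyl group and a formal negative charge. N8, in the middle, bears a methyl group and a formal positive charge. N6, at the other end, bears a methyl group and is drawn double-bonded to N8. The alkene has two carbons: C3 bears a methoxy group and one hydrogen, and C5 is a methylene end.

Which bonds are new on the product side? N6-C5 forms, joining the methylene end to the nitrogen with the methyl group. N4-C3 forms, joining the carbon with the methoxy group to the nitrogen with the acetyl group.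

Which bonds are gone? No bond breaks outright as drawn. Two double bonds are lost: N6-N8 drops to a single bond, and C5-C3 drops to a single bond.

What is the product? It is one molecule, a saturated ring of five atoms: C3, N4, N8, N6 and C5. It carries no formal charges. C3 is now a stereocentre, drawn in one configuration.

Both levels are run on one set of geometries, from B3LYP-D3(BJ)/def2-SVP; all energies are electronic energies in the gas phase; reaction energies are differences between the separate, relaxed molecules of the two sides. The reaction energy of this step is -50.8 kcal/mol at M06-2X/def2-TZVP, -52.8 kcal/mol at ωB97M-V/def2-TZVP, a shift of -2.0 kcal/mol. Within the class, over 232 counted steps, the shift has a median of -2.1 kcal/mol, eight of ten from -2.6 kcal/mol to -1.2 kcal/mol; this step, one of those counted, lies inside that span. As to a further step of the class, its reaction energy at M06-2X/def2-TZVP less 2.1 kcal/mol stands for the one at ωB97M-V/def2-TZVP; the margin is 0.9 kcal/mol, that span's farthest reach from its median; such a margin covers the move from one level to the other and says nothing of the error left at the second. Applied to this step, the rule turns -50.8 kcal/mol into -52.9 kcal/mol (less 2.1 kcal/mol); the calculation at ωB97M-V/def2-TZVP has -52.8 kcal/mol; the difference, 0.1 kcal/mol, is inside the margin.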